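`C[C:5]1=[CH:2][CH:8]=[CH:7]C1.N#C[C:3]#[C:1]C#N>>C[C@@:5]12C[C@@H:7]([CH:8]=[CH:2]1)[C:1](C#N)=[C:3]2C#N`

`CO[C:5]1=[CH:2][CH:8]=[CH:7]C1.N#C[C:3]#[C:1]C#N>>CO[C@:5]12C[C@H:7]([CH:8]=[CH:2]1)[C:1](C#N)=[C:3]2C#N`

As drawn, from left to right, either reaction is a Diels-Alder reaction with an alkyne as the dienophile.

The methyl member and the methoxy member share the same alkyne: a four-carbon chain with C3 and C1 joined by the triple bond and a cyano group on each of them. They also share the diene's frame, a five-membered carbon ring, a cyclopentadiene, with double bonds at C5-C2 and C8-C7 and a ring methylene linking C7 back to C5. Two bonds form in each reaction, C5-C3 and C7-C1, and no bond breaks outright. C5-C2 drops to a single bond, C8-C7 drops to a single bond, C2-C8 rises to a double bond, and C3-C1 goes from triple to double. The one change is the group on C5: a methyl group in the methyl member, a methoxy group, attached through its oxygen, in the methoxy member. Note for later: C5 is a diene end, so the changed group stands directly on an atom that gains a bond. The other diene end, C7, bears a hydrogen. Each product is a norbornadiene with C5 and C7 as bridgeheads, the methylene as the one-carbon bridge, and double bonds at C2-C8 and C3-C1. Both cyano groups stay on C3 and C1, and the changed group stays on bridgehead C5.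

A barrier means, for both members, the height above the separated molecules; the numbers compared are electronic energies in the gas phase; both levels are asked on one set of geometries, optimised at B3LYP-D3(BJ)/def2-SVP; at 1.0 kcal/mol or less a gap counts as too close to call.

At B3LYP-D3(BJ)/def2-SVP the barrier is 4.4 kcal/mol for the methyl member and 2.2 kcal/mol for the methoxy member: the two lie 2.2 kcal/mol apart, and the methoxy member has the lower barrier.

The barriers at ωB97M-V/def2-TZVP are 8.3 kcal/mol for the methyl member and 7.2 kcal/mol for the methoxy member; the gap is 1.1 kcal/mol, and the lower barrier is the methoxy member's.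

Set against B3LYP-D3(BJ)/def2-SVP, ωB97M-V/def2-TZVP moves the methyl member's barrier by +3.9 kcal/mol and the methoxy member's by +5.0 kcal/mol; taken as the methoxy member's barrier less the methyl member's, the gap is -2.2 kcal/mol at B3LYP-D3(BJ)/def2-SVP and -1.1 kcal/mol at ωB97M-V/def2-TZVP, a move of 1.1 kcal/mol.

Taking the counted pairs of the class together, 67 pairs of 89 reactions, a barrier's move has a median size of 5.5 kcal/mol, a gap's move one of 0.5 kcal/mol, and eight of ten gaps move by no more than 0.9 kcal/mol; counted over the 44 pairs whose gap is called at B3LYP-D3(BJ)/def2-SVP: the same order at ωB97M-V/def2-TZVP in 39, the other order in 1, too close to call in 4; this pair is one of those counted.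

With a further pair of the class in view, what the gap is at B3LYP-D3(BJ)/def2-SVP serves as the estimate at ωB97M-V/def2-TZVP, and 0.9 kcal/mol is what eight of ten keep within; a barrier by itself moves by 5.5 kcal/mol in the median, at least twice as far as a gap (0.5 kcal/mol); these numbers leave aside how near either level comes to the truth.

With 1.1 kcal/mol, the move of this pair's gap lies beyond the 0.9 kcal/mol that eight of ten keep; and the order stands: the lower barrier is the methoxy member's at B3LYP-D3(BJ)/def2-SVP and at ωB97M-V/def2-TZVP.

How often such an estimate holds was counted on some computed cases of the class; for further cases it may hold less often.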